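In `O=[C:2]=[CH:6]Cl.CC[C:7](C)=[C:9]=O>>CC[C@:7]1(C)[C:2](=O)[C@H:6](Cl)[C:9]1=O`, the bonds to be made are C6-C9 and C2-C7; no bond has to be broken outright, and the two that change are C6-C2 and C7-C9, each a double bond that drops to a single bond. The step drawn here, read from left to right, is a [2+2] cycloaddition of two ketenes to a cyclobutane-1,3-dione.

The molecule on the left, `O=[C:2]=[CH:6]Cl`, is chloroketene. C2 is doubly bonded to an oxygen and to C6, and it carries no other atom. C6 carries one chlorine and one hydrogen. The partner, `CC[C:7](C)=[C:9]=O`, is ethylmethylketene. Here C9 is doubly bonded to an oxygen and to C7, and it too carries no other atom, while C7 bears an ethyl group and a methyl group and has no hydrogen.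

The pairing as drawn is crosswise. C2, the oxygen-bearing carbon of chloroketene, bonds to C7, the carbon of ethylmethylketene with the two alkyl groups. C6, the carbon of chloroketene with the chlorine, bonds to C9, the oxygen-bearing carbon of ethylmethylketene.

New in `CC[C@:7]1(C)[C:2](=O)[C@H:6](Cl)[C:9]1=O` is a four-membered ring of C2, C6, C9 and C7, in which the carbonyl carbons C2 and C9 stand opposite each other. C6, now a ring carbon with its chlorine and hydrogen, stands opposite C7, now a quaternary carbon with its ethyl and methyl groups. The drawn product also specifies the configuration at C6 and C7.

Geometries from B3LYP-D3(BJ)/def2-SVP; on them electronic energies in the gas phase, barriers from the separated molecules. 23.0 kcal/mol at B3LYP/def2-SVP, 16.8 kcal/mol at B3LYP-D3(BJ)/def2-SVP: this step's barrier moves by -6.2 kcal/mol between the two. In its class, 99 steps computed alike, the same change comes to -6.1 kcal/mol in the median and to between -8.0 kcal/mol and -4.8 kcal/mol in eight of ten: this step lies inside that span. The barrier at B3LYP/def2-SVP with the class's median added came within 1.9 kcal/mol of the barrier at B3LYP-D3(BJ)/def2-SVP in eight of ten or more of these steps: allow for as much on a next step of the class. For this step too the sum came within the allowance: 16.9 kcal/mol, 0.1 kcal/mol from its barrier at B3LYP-D3(BJ)/def2-SVP; taken as it is, the barrier at B3LYP/def2-SVP misses that at B3LYP-D3(BJ)/def2-SVP by 6.2 kcal/mol; this step is one of the 99 steps counted.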